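`Cl[C:7][CH2:2]Cc1ccccc1`

H2-C7 has to be made and H2-C2 has to be broken in `Cl[C:7][CH2:2]Cc1ccccc1>>Cl/[CH:7]=[CH:2]/Cc1ccccc1`. The step drawn here, read from left to right, is a 1,2-shift of hydrogen in a singlet carbene.

What does the reactant, `Cl[C:7][CH2:2]Cc1ccccc1`, hold at the atom that receives the hydrogen? C7 carries two atoms as drawn: the chlorine and C2. It bears no hydrogen in this structure, and the carbon-chlorine bond is among none of the bonds that change.

Where does H2 start? It stands on C2, a carbon with four single bonds as drawn. These go to H2, to a second hydrogen, to C7 and to an unlabelled methylene carbon.

What lies beyond C2? The methylene carbon links C2 to a phenyl ring of six carbons, which makes the substituent on C2 a benzyl group. Neither the methylene carbon nor the ring holds a labelled atom, and the drawn bonds of this benzyl group are the same on both sides of the reaction.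

Do the two sides differ in composition? They hold the same atoms, and neither side carries a formal charge. H2 is the one atom that changes its neighbour, and every carbon and the chlorine keep the heavy-atom neighbours they had.

What is new in the product, `Cl/[CH:7]=[CH:2]/Cc1ccccc1`? C2-C7 rises to a double bond, and H2-C7 is the new bond to hydrogen. C7 now bears the chlorine and the former H2, while C2 bears its remaining hydrogen and the benzyl group. As drawn, the chlorine and the benzyl group stand trans across the double bond.

Electronic energies in the gas phase, barriers from the reactant at its lowest located minimum; both levels on geometries from B3LYP-D3(BJ)/def2-SVP. From B3LYP-D3(BJ)/def2-SVP to ωB97M-V/def2-TZVP this step's barrier goes from 10.4 kcal/mol to 8.9 kcal/mol: by -1.5 kcal/mol. That move has a median of +0.8 kcal/mol in its class (117 steps computed alike) and runs from -0.7 kcal/mol to +2.2 kcal/mol in eight of ten: this step lies under the lower end of that span. What to allow for on a next step of this class computed alike: 1.5 kcal/mol around the barrier at B3LYP-D3(BJ)/def2-SVP with the class's median added, as in eight of ten or more of these steps. For this step the sum is 11.2 kcal/mol and the barrier at ωB97M-V/def2-TZVP 8.9 kcal/mol: 2.3 kcal/mol apart, outside the allowance; taken as it is, the barrier at B3LYP-D3(BJ)/def2-SVP misses that at ωB97M-V/def2-TZVP by 1.5 kcal/mol; this step is itself among the 117 steps counted.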